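Let us put the six reactions side by side and read what is drawn. Take the methyl member as the template: `C[C:9]([CH:5]=[CH2:6])=[CH2:4].C[C:7]([N+](=O)[O-])=[CH2:2]>>C[C:9]1=[CH:5][CH2:6][CH2:2][C@@:7](C)([N+](=O)[O-])[CH2:4]1`. One partner is a four-carbon chain, C4, C9, C5, C6, with double bonds C9-C4 and C6-C5 as drawn. The other partner, `[CH2:2]=[C:7](C)[N+](=O)[O-]`, is the same in every member; its C7 bears a nitro group and a methyl group, and its C2 is a plain methylene end. Two bonds form: C6-C2 closes between two methylene ends, and C4-C7 closes onto the carbon that bears nitro and methyl. Along with that, C6-C5, C9-C4 and C2-C7 each drop to a single bond, and C5-C9 rises to a double bond. The reacting atoms form a ring of six atoms at the saddle point, and the product is a cyclohexene.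

What varies is the group on C9. C9 is an inner carbon of the chain, directly bonded to C4. We go through `C=CC(=C)C`, then the cyano member `C=CC(=C)C#N`, the bromo member `C=CC(=C)Br`, the trifluoromethyl member `C=CC(=C)C(F)(F)F`, the chloro member `C=CC(=C)Cl` and the fluoro member `C=CC(=C)F`. As drawn, we have two carbon-bound groups with saturated carbon, one carbon-bound group with a triple bond, and three halogens attached directly.

Before any number, the view from the structures alone. The forecaster reasoned that the nitro partner is electron-poor, so that a richer four-carbon partner should react with a lower barrier. The forecaster thought that methyl, as a mild donor of small size, should come lowest. It reasoned, probably mistakenly, that chlorine and bromine give back by lone pairs what they pull inductively (they usually give back only part of it), and it expected chlorine just above methyl with bromine next on account of its size near C4. The forecaster argued that cyano withdraws but conjugates, and it expected this member in the middle. Fluorine was thought to withdraw strongly and, mistakenly, to have weak back-donation (it is the strongest π donor of these halogens), so on that premise it should rank high. The forecaster judged that trifluoromethyl, large and purely withdrawing, would carry the highest barrier.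

Now we need energies, and the convention goes on the board once: barriers are counted from the separated molecules; unless something else is named they are given in electronic energy, in the gas phase, at ωB97M-V/def2-TZVP//B3LYP-D3(BJ)/def2-SVP. The members are compared by their endo transition states, and the exo ones are left out. On the ordering of the six, the blind forecast that the barriers would rise in the order the methyl member, the chloro member, the bromo member, the cyano member, the fluoro member and the trifluoromethyl member does not hold: in rising order of the barrier in electronic energy above the separated molecules at ωB97M-V/def2-TZVP//B3LYP-D3(BJ)/def2-SVP in the gas phase: the trifluoromethyl member, 16.8 kcal/mol, and the methyl member, 17.3 kcal/mol, about the same; the bromo member, 18.5 kcal/mol, and the chloro member, 18.6 kcal/mol, and the cyano member, 18.6 kcal/mol, and the fluoro member, 19.4 kcal/mol, about the same. The whole spread comes out as a range of 2.6 kcal/mol between the lowest and the highest value of the barrier in electronic energy above the separated molecules at ωB97M-V/def2-TZVP//B3LYP-D3(BJ)/def2-SVP in the gas phase in the series.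

How do the two new bonds look at the saddle point? For the word on bond progress, the bond orders are of Wiberg's kind, in the IAO basis, at B3LYP-D3(BJ)/def2-SVP. In the calculation, C4-C7 at the transition state of the methyl member, 2.50 Å, is longer than C6-C2, 2.08 Å, and at the transition state of the methyl member, C4-C7 is less advanced than C6-C2. The cyano structure has C6-C2 at 2.16 Å and C4-C7 at 2.41 Å at the transition state of the cyano member. For trifluoromethyl the optimised geometry shows C6-C2 at 2.15 Å and C4-C7 at 2.44 Å at the transition state of the trifluoromethyl member. Across the board, the transition state is early in all six members.

Next, the energies of the products against the starting molecules. The computed values stand in rising order of the reaction energy in electronic energy between the separate, relaxed molecules of the two sides at ωB97M-V/def2-TZVP//B3LYP-D3(BJ)/def2-SVP in the gas phase: the trifluoromethyl member, -52.6 kcal/mol; the cyano member, -50.8 kcal/mol, and the bromo member, -50.6 kcal/mol, and the chloro member, -50.5 kcal/mol, and the methyl member, -50.5 kcal/mol, about the same; the fluoro member, -49.4 kcal/mol. Does the reaction energy go along with the barrier here?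

Among the six members, in every pair that differs in both, the lower barrier in electronic energy above the separated molecules at ωB97M-V/def2-TZVP//B3LYP-D3(BJ)/def2-SVP in the gas phase goes with the lower reaction energy between the separate, relaxed molecules of the two sides; in three further pairs the barrier differs though the reaction energy does not.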